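`CCC(=O)[N-:2][N+:4](C)=[CH2:9].c1cc([C:1]#[CH:7])co1>>CCC(=O)[N:2]1[N:4](C)[CH2:9][CH:7]=[C:1]1c1ccoc1`

`CCC(=O)[N-:2][N+:4](C)=[CH2:9].FC(F)[C:1]#[CH:7]>>CCC(=O)[N:2]1[N:4](C)[CH2:9][CH:7]=[C:1]1C(F)F`

Each of the two reactions drawn here, read from left to right, is a 1,3-dipolar cycloaddition of an azomethine imine to an alkyne.

One change separates the two: the group on C1 of the alkyne is a 3-furyl group in the 3-furyl member and a difluoromethyl group in the difluoromethyl member. Everything else in the drawings is shared. That group sits on C1, an atom that gains a bond. The 3-furyl group is a furan ring, five atoms with one oxygen, attached to C1 through a ring carbon that has no bond to the oxygen. The difluoromethyl group is a single carbon carrying two fluorines and one hydrogen. The other alkyne carbon, C7, carries a hydrogen. The azomethine imine is the same in both members: N2 carries the negative charge and a propanoyl group, N4 carries the positive charge and a methyl group, and N4 is double-bonded to C9, a methylene end. For both members, two bonds form: C9-C7 and N2-C1. C9-N4 drops to a single bond and C7-C1 drops to a double bond. Both formal charges are gone in the products. Each product is a five-membered ring: N2 bonded to N4, N4 to C9, C9 to C7, C7 to C1, and C1 back to N2, with the C7-C1 double bond inside the ring. The propanoyl group stays on N2, the methyl group on N4, and the changed group on C1.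

The energies at both levels rest on the geometries optimised at B3LYP-D3(BJ)/def2-SVP; the kind of energy and the medium stay the same throughout: electronic energy, in the gas phase; two barriers that lie 1.0 kcal/mol or less apart count as too close to call; the zero of both barriers is the separated molecules.

For the 3-furyl member the barrier at B3LYP-D3(BJ)/def2-SVP is 6.9 kcal/mol, for the difluoromethyl member it is 3.8 kcal/mol: the two lie 3.1 kcal/mol apart, and the difluoromethyl member has the lower barrier.

The 3-furyl member comes to a barrier of 10.0 kcal/mol at B3LYP-D3(BJ)/def2-TZVP, the difluoromethyl member to one of 8.4 kcal/mol; the difluoromethyl member's is the lower by 1.6 kcal/mol.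

Set against B3LYP-D3(BJ)/def2-SVP, B3LYP-D3(BJ)/def2-TZVP moves the 3-furyl member's barrier by +3.1 kcal/mol and the difluoromethyl member's by +4.6 kcal/mol; taken as the difluoromethyl member's barrier less the 3-furyl member's, the gap is -3.1 kcal/mol at B3LYP-D3(BJ)/def2-SVP and -1.6 kcal/mol at B3LYP-D3(BJ)/def2-TZVP, a move of 1.5 kcal/mol.

Over 150 counted pairs, made of 171 reactions of this class, the same change of level moves a barrier by 4.1 kcal/mol in the median and a pair's gap by 0.2 kcal/mol, sizes without sign; eight of ten gaps move by 0.7 kcal/mol or less; of the 104 pairs with a called gap at B3LYP-D3(BJ)/def2-SVP the order is the same at B3LYP-D3(BJ)/def2-TZVP for 94, the other way round for 1 and too close to call for 9; this pair is among those counted.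

Should a further pair of this class come up, carry the gap over from B3LYP-D3(BJ)/def2-SVP to B3LYP-D3(BJ)/def2-TZVP unchanged and allow 0.7 kcal/mol, which covers eight cases of ten; a single barrier is another matter: its median move, 4.1 kcal/mol, is at least twice the gap's, 0.2 kcal/mol; none of these numbers says how accurate either level is.

With 1.5 kcal/mol, the move of this pair's gap lies beyond the allowance of 0.7 kcal/mol; and the order stands: the lower barrier is the difluoromethyl member's at B3LYP-D3(BJ)/def2-SVP and at B3LYP-D3(BJ)/def2-TZVP.

How often such an estimate holds was counted on some computed cases of the class; for further cases it may hold less often.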